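`COC(=O)O[C:4](=[CH2:6])[CH-:3][N+:2](C)=[CH2:5]>>COC(=O)O[C:4]1=[CH:3][N:2](C)[CH2:5][CH2:6]1`

`CC(C)(C)O[C:4](=[CH2:6])[CH-:3][N+:2](C)=[CH2:5]>>CC(C)(C)O[C:4]1=[CH:3][N:2](C)[CH2:5][CH2:6]1`

The pair shown is made of two reactions of a single class: each time, from left to right as drawn, a 1,5-electrocyclisation of a C-vinyl azomethine ylide.

A single group separates the two structures: the methoxycarbonyloxy member has a methoxycarbonyloxy group on C4, and the tert-butoxy member has a tert-butoxy group there, each joined to C4 through an oxygen atom. On the left-hand side of both reactions stands an open chain. A methylene end, C6, is double-bonded to C4; C4 is joined by a single bond to C3, which bears the negative charge; C3 is joined to N2, which bears the positive charge and a methyl group; and N2 is double-bonded to a second methylene end, C5. On the right-hand side stands a neutral five-membered ring of N2, C3, C4, C6 and C5. The two methylene ends are now bonded to each other: C5-C6 forms and closes the ring. C4-C6 drops to a single bond, N2-C5 drops to a single bond, and C3-C4 rises to a double bond. On the left-hand side the changed group sits on C4, an atom of the C4-C6 double bond. On the right-hand side it sits on C4 again, now an atom of the C3-C4 double bond and next to C6, one end of the new bond.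

Reactants and products keep the structures optimised at B3LYP-D3(BJ)/def2-SVP, at whichever level their energy is computed; neither the kind of energy nor the medium changes: each number is an electronic reaction energy in the gas phase; two reaction energies within 1.0 kcal/mol of each other are too close to call; otherwise the more negative one is named as the lower; either member's reaction energy is a difference between the reactant and the product, each at its lowest located minimum: right-hand side less left-hand side.

At B3LYP/def2-SVP the methoxycarbonyloxy member shows a reaction energy of -37.7 kcal/mol, the tert-butoxy member one of -36.2 kcal/mol, so that the methoxycarbonyloxy member lies 1.5 kcal/mol lower.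

For the reaction energy at B3LYP-D3(BJ)/def2-SVP the calculation returns -36.5 kcal/mol for the methoxycarbonyloxy member and -35.6 kcal/mol for the tert-butoxy member; neither is named as the lower, since 0.9 kcal/mol is too close to call.

The difference, the tert-butoxy member's reaction energy less the methoxycarbonyloxy member's, is what a formal exchange would cost or give: the tert-butoxy member's reaction forwards together with the methoxycarbonyloxy member's backwards.

The methoxycarbonyloxy member's reaction energy shifts by +1.2 kcal/mol between B3LYP/def2-SVP and B3LYP-D3(BJ)/def2-SVP; the tert-butoxy member's shifts by +0.6 kcal/mol; with its sign, the difference is +1.5 kcal/mol before and +0.9 kcal/mol after the change, 0.6 kcal/mol apart.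

The count for this class covers 154 pairs built from 112 reactions: the median sizes are 0.6 kcal/mol for the shift of a reaction energy and 0.2 kcal/mol for the change of a difference; in eight pairs out of ten the change stays at 0.8 kcal/mol or less; a lower member can be named at B3LYP/def2-SVP in 129 pairs: at B3LYP-D3(BJ)/def2-SVP the same member is lower in 126, the other in none, and the call is too close in 3; the pairs counted for the class include this pair.

On a further pair from this class, the difference at B3LYP/def2-SVP is kept as the estimate at B3LYP-D3(BJ)/def2-SVP, with 0.8 kcal/mol either way covering eight cases out of ten; in 126 of the 129 ranked pairs the lower member stays the same; for a single reaction energy the median shift is 0.6 kcal/mol: at least twice a difference's 0.2 kcal/mol; what is measured is the change of level, not the error of either level.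

Held against that rule, this pair's difference changes by 0.6 kcal/mol, within the rule's 0.8 kcal/mol; the methoxycarbonyloxy member lies lower at B3LYP/def2-SVP, while at B3LYP-D3(BJ)/def2-SVP no lower member can be named.

How often such an estimate holds was counted on some computed cases of the class; for further cases it may hold less often.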